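Here is the step, read for what sits on its reacting atoms: `C[C:2]#[C:9][C@@H:7](C1CCCC1)[O:5][CH:3]=[CH2:6]>>C[C:2]([CH2:6][CH:3]=[O:5])=[C:9]=[CH:7]C1CCCC1`. C7 carries a cyclopentyl group and a hydrogen, and it is bonded to O5 on one side and to the alkyne carbon C9 on the other. The far alkyne carbon C2 carries a methyl group. O5 also holds the vinyl group, with C3 next to the oxygen and C6 as a methylene end. As drawn, C6-C2 forms and O5-C7 breaks. In the drawn product C3 and O5 make an aldehyde group, and C2, C9 and C7 form the allene.

As drawn, from left to right, this step is a propargyl Claisen-type [3,3]-sigmatropic rearrangement to an allene. In the computed transition state, the group on the carbon losing its bond to oxygen is pseudo-axial: seen along the breaking bond, it lies nearer than that carbon's hydrogen to the carbon beyond the oxygen; the pseudo-equatorial arrangement was not computed, so this barrier is that of the pseudo-axial arrangement alone and is not shown to be the reaction's lowest.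

From these structures the forecaster pictured one cyclic array of six atoms, and it reasoned that the path would run in one stage with no discrete intermediate. The forecaster thought the cyclopentyl and methyl groups were weak influences, so the barrier should lie near that of an unactivated rearrangement of this type. It argued that making an allene from an alkyne would cost extra, and it concluded that the barrier should be somewhat above that of the simplest allyl vinyl ether rearrangement. The forecaster reasoned that O5-C7 would break ahead of the forming C6-C2, since that carbon-oxygen bond should be the weaker of the two. It expected a strong carbonyl to make the product clearly more stable than the reactant, and it judged that the transition state would still lie roughly midway along the path.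

The level is B3LYP-D3(BJ)/def2-SVP in the gas phase and the energies are given in electronic energy, unless something else is named; a barrier is counted from the minimum at the reactant end of the path. Bond orders are Wiberg bond orders in the IAO basis.

Along the path, watch C6-C2 and O5-C7. 25% into the stretch of the path in which the bonds change, the electronic energy at B3LYP-D3(BJ)/def2-SVP in the gas phase stands at 23.5 kcal/mol above the minimum at the reactant end of the path; C6-C2 is 2.46 Å long (bond order 0.14), O5-C7 is 1.74 Å long (0.63).

Where does the transition state lie? The transition state comes at 40% of the stretch of the path in which the bonds change. The blind forecast that the transition state would be central holds: the two forming and breaking bonds have made 40% of their change in bond order at the transition state, on average: by that measure (under 40% early, over 60% late) it is central; where it lies on the way, in per cent of the stretch, is another measure.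

The climb to that transition state comes out as a barrier of 32.2 kcal/mol in electronic energy above the minimum at the reactant end of the path at ωB97M-V/def2-TZVP//B3LYP-D3(BJ)/def2-SVP in the gas phase. The path itself has a barrier of 26.3 kcal/mol in electronic energy above the minimum at the reactant end of the path at B3LYP-D3(BJ)/def2-SVP in the gas phase. The blind forecast of 30.0 kcal/mol for the barrier in electronic energy above the minimum at the reactant end of the path at B3LYP-D3(BJ)/def2-SVP in the gas phase came out 3.7 kcal/mol too high.

Do C6-C2 and O5-C7 change together or one after the other? O5-C7 reaches half of its change at 38% of the stretch of the path in which the bonds change, and C6-C2 reaches half of its change at 55% of that stretch. The blind forecast that O5-C7 would change before C6-C2 along the path has the numbers leaning its way: they put O5-C7 ahead, though not by enough on every measure for a firm call.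

As for the shape of the path, the forecast that the path would run in one stage holds: the path has a single stage.

Take C6-C2 and O5-C7 once more, on the other side of the transition state. 99% into the stretch of the path in which the bonds change, the electronic energy at B3LYP-D3(BJ)/def2-SVP in the gas phase stands at 4.5 kcal/mol below the minimum at the reactant end of the path; C6-C2 is 1.57 Å long (bond order 0.92), O5-C7 is 2.40 Å long (0.04).

At 99% of that stretch the path is not yet at its end: the energy there lies 14.9 kcal/mol above the minimum at the product end of the path. The step as a whole has a reaction energy in electronic energy between the minima at the two ends of the path at B3LYP-D3(BJ)/def2-SVP in the gas phase that comes to -19.4 kcal/mol.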